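`Fc1ccc([N:3]=[N+:7]=[N-:8])cc1.C[CH:1]=[CH2:2]>>C[C@H:1]1[N:3](c2ccc(F)cc2)[N:7]=[N:8][CH2:2]1`

`Fc1ccc([N:3]=[N+:7]=[N-:8])cc1.CO[CH:1]=[CH2:2]>>CO[C@@H:1]1[N:3](c2ccc(F)cc2)[N:7]=[N:8][CH2:2]1`

As drawn, from left to right, either reaction is a 1,3-dipolar cycloaddition of an azide to an alkene.

The methyl member and the methoxy member share one azide: a benzene ring with fluorine on one carbon and, para to it, the chain of N3, N7 and N8, joined to the ring through N3. In each reaction this azide meets an alkene whose double bond runs between C1 and C2, and C2 is a terminal methylene in both. Two bonds form, N3-C1 and N8-C2, and no bond is drawn as broken. N3-N7 drops to a single bond, and C1-C2 drops to a single bond. N8-N7 is drawn double on both sides. In the methyl member the alkene is propene, with a methyl group on C1. In the methoxy member it is methyl vinyl ether, with a methoxy group, attached through its oxygen, on C1. That group is the one change between the two reactions, and it sits on an atom that gains a bond, to N3. Each product is a triazoline, a five-membered ring of C1, N3, N7, N8 and C2. In it N3 carries the fluorophenyl ring, C2 is a methylene, and C1 carries a hydrogen and the methyl or methoxy group.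

Both levels use one set of geometries, optimised at B3LYP-D3(BJ)/def2-SVP; which barrier is the lower is said only for gaps over 1.0 kcal/mol; a barrier means, for both members, the height above the separated molecules; the barriers are given in electronic energy, in the gas phase. The methyl member comes to a barrier of 21.2 kcal/mol at M06-2X/def2-TZVP, the methoxy member to one of 22.3 kcal/mol; between the two lies a gap of 1.1 kcal/mol, the methyl member being the lower. At ωB97M-V/def2-TZVP the barrier is 19.0 kcal/mol for the methyl member and 19.8 kcal/mol for the methoxy member; with 0.8 kcal/mol between the two, the barriers are too close to call. Between M06-2X/def2-TZVP and ωB97M-V/def2-TZVP the two barriers move by -2.2 kcal/mol (the methyl member) and -2.5 kcal/mol (the methoxy member): the gap (the methoxy member's barrier less the methyl member's) goes from +1.1 kcal/mol to +0.8 kcal/mol and so moves by 0.3 kcal/mol. For the 648 pairs counted in this class, which 640 reactions make up, barriers move by 2.3 kcal/mol in the median, gaps by 0.2 kcal/mol, each taken without its sign; in eight of ten pairs the gap moves by 0.4 kcal/mol at most; counted over the 374 pairs whose gap is called at M06-2X/def2-TZVP: the same order at ωB97M-V/def2-TZVP in 353, the other order in none, too close to call in 21; this pair is among those counted. Where a further pair of the class comes in, take the gap at M06-2X/def2-TZVP as the estimate of the gap at ωB97M-V/def2-TZVP, usually to within 0.4 kcal/mol; against a gap's 0.2 kcal/mol, a barrier's own median move is 2.3 kcal/mol: twice as much or more; what is counted is what the change of level does to a pair's gap, not the error of either level. This pair's gap moves by 0.3 kcal/mol, within the allowance of 0.4 kcal/mol; and the order that is called at M06-2X/def2-TZVP cannot be called at ωB97M-V/def2-TZVP.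

How often such an estimate holds was counted on some computed cases of the class; for further cases it may hold less often.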